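`c1ccc([N+:6](=[CH2:3])[O-:8])cc1.FC(F)(F)C[C:5]#[CH:2]`

C3 is the methylene end of a carbon-nitrogen double bond. N6 bears the positive charge and carries a phenyl ring and the oxygen O8, which bears the negative charge. On the other partner, C2 is the terminal carbon of a triple bond and holds a hydrogen, and C5 carries a methylene group that ends in a trifluoromethyl group. The step as drawn is `c1ccc([N+:6](=[CH2:3])[O-:8])cc1.FC(F)(F)C[C:5]#[CH:2]>>FC(F)(F)C[C:5]1=[CH:2][O:8][N:6](c2ccccc2)[CH2:3]1`.

Which bonds change? C3-C5 forms, O8-C2 forms, and C3-N6 drops to a single bond. The product holds a ring of five atoms: C5, C2, O8, N6 and C3. As drawn, from left to right, this step is a 1,3-dipolar cycloaddition of a nitrone to an alkyne.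

What might one expect from these structures? The forecaster reasoned that this pairing of ends would be the harder one for an alkyne with one substituent. It expected the trifluoromethyl group to activate the alkyne only weakly from one carbon away. It expected both points to push the barrier up. The forecaster reasoned that one pi bond of the alkyne and the carbon-nitrogen pi bond would turn into two sigma bonds. It expected the alkyne to make the step more downhill than an alkene would.

How high is the climb? What follows is electronic energy at ωB97M-V/def2-TZVP on geometries from B3LYP-D3(BJ)/def2-SVP in the gas phase, with each barrier counted from the separated molecules, wherever nothing else is named. The calculation finds a 10.2 kcal/mol barrier at ωB97M-V/def2-TZVP//B3LYP-D3(BJ)/def2-SVP in the gas phase, in electronic energy, above the separated molecules. The blind forecast of 20.0 kcal/mol for the barrier in electronic energy above the separated molecules at ωB97M-V/def2-TZVP//B3LYP-D3(BJ)/def2-SVP in the gas phase was 9.8 kcal/mol too high.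

What happens to that barrier as the kind of energy changes? Zero-point energy comes in first, with an 11.5 kcal/mol barrier at ωB97M-V/def2-TZVP//B3LYP-D3(BJ)/def2-SVP in the gas phase, in electronic energy with zero-point energy, above the separated molecules as the result. Enthalpy comes next, with an 11.1 kcal/mol barrier at ωB97M-V/def2-TZVP//B3LYP-D3(BJ)/def2-SVP in the gas phase, in enthalpy, above the separated molecules. The harmonic free energy then gives a 23.9 kcal/mol barrier at ωB97M-V/def2-TZVP//B3LYP-D3(BJ)/def2-SVP in the gas phase, in free energy (harmonic, 1 atm), above the separated molecules. The treatment of low modes after Grimme gives each vibration an entropy between that of a harmonic oscillator and that of a free rotor, the closer to the rotor the softer the vibration, while zero-point energy and enthalpy stay harmonic. That treatment gives a 25.3 kcal/mol barrier at ωB97M-V/def2-TZVP//B3LYP-D3(BJ)/def2-SVP in the gas phase, in free energy (low modes after Grimme, 1 atm), above the separated molecules. The standard state comes last: a 22.0 kcal/mol barrier at ωB97M-V/def2-TZVP//B3LYP-D3(BJ)/def2-SVP in the gas phase, in free energy (harmonic, 1 M), above the separated molecules stands beside a 23.4 kcal/mol barrier at ωB97M-V/def2-TZVP//B3LYP-D3(BJ)/def2-SVP in the gas phase, in free energy (low modes after Grimme, 1 M), above the separated molecules.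

Where else can the count begin? A second zero gives a 17.1 kcal/mol barrier at ωB97M-V/def2-TZVP//B3LYP-D3(BJ)/def2-SVP in the gas phase, in electronic energy, above the complex of the two partners.

How far apart do the two zeros lie? Counted from the complex of the two partners the barrier in electronic energy at B3LYP-D3(BJ)/def2-SVP in the gas phase is 9.2 kcal/mol higher than counted from the separated molecules. The depth of the complex is no sharp number here: in a double-zeta basis close partners borrow each other's basis functions, and that lowers both the complex and the transition state by a few kcal/mol against the separated molecules.

Where does the step lead? The step shows a reaction energy of -54.2 kcal/mol at ωB97M-V/def2-TZVP//B3LYP-D3(BJ)/def2-SVP in the gas phase, in electronic energy, between the separate, relaxed molecules of the two sides. The blind forecast of -42.0 kcal/mol for the reaction energy in electronic energy between the separate, relaxed molecules of the two sides at ωB97M-V/def2-TZVP//B3LYP-D3(BJ)/def2-SVP in the gas phase was 12.2 kcal/mol too high. The path shows a reaction energy of -47.3 kcal/mol at ωB97M-V/def2-TZVP//B3LYP-D3(BJ)/def2-SVP in the gas phase, in electronic energy, between the minima at the two ends of the path. The path also shows a reaction energy of -47.1 kcal/mol at B3LYP-D3(BJ)/def2-SVP in the gas phase, in electronic energy, between the minima at the two ends of the path.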